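Start with what is drawn. The imine `[H]/N=C\C` carries a hydrogen and a methyl group on its imine carbon, and a hydrogen on nitrogen. The alkene `C=C(C)C` has an unsubstituted methylene end and, at the other end of the double bond, a carbon bearing two methyl groups. These two molecules can meet in two ways, and each way passes through a ring of six reacting atoms.

Path 2, written out as `[H]/N=[CH:9]\[CH3:3].C[C:5](C)=[CH2:1]>>N=[C:9]=[CH2:3].C[CH:5](C)[CH3:1]`, moves two hydrogens from the imine to the alkene. C3-H3 on the methyl group breaks and C9-H9 on the imine carbon breaks. C1-H3 forms at the methylene end and C5-H9 forms at the carbon with the two methyl groups. What remains of the imine is the cumulene `C=C=N`, and the alkene ends up as `CC(C)C`.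

Path 1, written out as `[H]/[N:2]=[CH:9]\C.C[C:5](=[CH2:1])[CH3:7]>>C[C:5]([CH2:1][CH:9](C)[NH2:2])=[CH2:7]`, joins the two molecules. C9-C1 forms between the methylene end and the imine carbon. C7-H7 on one of the alkene's methyl groups breaks, and N2-H7 forms at nitrogen. The single product is the amine `C=C(C)CC(C)N`.

From the structures alone, the forecaster reasoned that path 1 would trade its bonds for a strong carbon-carbon bond and a strong bond from nitrogen to hydrogen. It reasoned that the imine has nothing on it to make it a willing partner, and that the barrier would still need real heating to pass. For path 2 the forecaster argued that both hydrogens would have to leave carbon, where neither bond should be weak. The forecaster thought that the cumulene would be a high-energy product, and that this should push the transition state up with it. The forecaster expected that path 1 would have the lower barrier by a clear gap.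

A word on bookkeeping: energies are given in electronic energy at ωB97M-V/def2-TZVP//B3LYP-D3(BJ)/def2-SVP in the gas phase, unless something else is named, and a barrier is counted from the complex of the two partners. The blind forecast that path 1 would have the lower barrier holds: the barrier in electronic energy above the complex of the two partners at ωB97M-V/def2-TZVP//B3LYP-D3(BJ)/def2-SVP in the gas phase on path 1, 35.9 kcal/mol, is lower than that on path 2, 67.8 kcal/mol. As for the size of the separation, the blind forecast of 21.0 kcal/mol for the gap by which path 1 would lie below the other, both barriers taken in electronic energy above the complex of the two partners at ωB97M-V/def2-TZVP//B3LYP-D3(BJ)/def2-SVP in the gas phase, came out 10.9 kcal/mol too small.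

Now each saddle point in turn; by bond order is meant the Wiberg bond order in the IAO basis, at B3LYP-D3(BJ)/def2-SVP. The optimised structure for path 2 has 1.39 Å for C5-H9 and 1.31 Å for C1-H3 and 1.31 Å for C9-H9 and 1.50 Å for C3-H3 at the transition state of path 2. Within that ring, C3-H3 at the transition state of path 2, 1.50 Å, is longer than C9-H9, 1.31 Å. For the hydrogen travelling from the methyl group, at the transition state of path 2, C3-H3 and C1-H3 are about equally far along, and the four forming and breaking bonds have made 52% of their change in bond order on average at the transition state of path 2.

The ring of path 1 shows 2.24 Å for C9-C1 and 1.30 Å for N2-H7 and 1.40 Å for C7-H7 at the transition state of path 1. For its one travelling hydrogen, at the transition state of path 1, C7-H7 and N2-H7 are about equally far along, and the three forming and breaking bonds have made 48% of their change in bond order on average at the transition state of path 1.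

Set side by side, the transition state is central in both paths. On how evenly the bonds change, the synchronicity at the transition state of path 1, 0.88, and that at the transition state of path 2, 0.92, are about the same. At the ends of the paths, the reaction energy in electronic energy between the minima at the two ends of the path at ωB97M-V/def2-TZVP//B3LYP-D3(BJ)/def2-SVP in the gas phase on path 1, -15.1 kcal/mol, is lower than that on path 2, 6.7 kcal/mol.

That leaves the barriers from the common starting complex: the barrier in electronic energy above the complex of the two partners at ωB97M-V/def2-TZVP//B3LYP-D3(BJ)/def2-SVP in the gas phase of path 2 lies 31.9 kcal/mol above that of path 1. In the calculation, path 1 is favoured over path 2, of the paths computed.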